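Start with what sits on the reacting atoms as drawn: `CCC[C:1]#[N+:6][S-:3].C[C:5](C)=[CH2:9]>>CCC[C:1]1=[N:6][S:3][C:5](C)(C)[CH2:9]1`. As drawn, from left to right, this step is a 1,3-dipolar cycloaddition of a nitrile sulfide to an alkene.

C1 carries a straight propyl chain and no hydrogen, and a triple bond joins it to N6. N6 bears the formal plus charge and has S3 as its one other neighbour. S3 bears the formal minus charge and has no other group on it. Read along this molecule, the reacting atoms run C1, N6, S3, with a carbon at one end and a sulfur at the other.

The alkene brings two reacting carbons of different kinds. C5 carries two methyl groups and no hydrogen. C9 is a methylene end, with two hydrogens and no carbon group. A double bond joins these two atoms.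

Now the bookkeeping, going from left to right. Two new bonds form. C1-C9 is a new bond from the nitrile carbon to the methylene end of the alkene. S3-C5 is a new bond from the sulfur to the alkene carbon with the two methyl groups. C1-N6 drops to a double bond. C9-C5 drops to a single bond. No bond breaks as drawn, and the nitrogen-sulfur bond is drawn single on both sides. The two formal charges are gone on the right, where the product is drawn neutral.

The product, `CCC[C:1]1=[N:6][S:3][C:5](C)(C)[CH2:9]1`, is a five-membered ring with one sulfur, one nitrogen and three carbons in it. Going round from C1, the ring runs through N6, S3, C5 and C9 and back to C1. Every ring atom comes from the reacting atoms: C1, N6 and S3 from the nitrile sulfide, C5 and C9 from the alkene. The propyl chain stays on C1, and the two methyl groups stay on C5, whose four neighbours are now S3, C9 and the two methyl carbons. C9 keeps its two hydrogens and stands between C1 and C5.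

Energies are electronic, at B3LYP-D3(BJ)/def2-SVP in the gas phase, counted from the complex of the two partners; how far a bond has come means the share made of its change in Wiberg bond order between the path's two ends. This step's barrier is 14.5 kcal/mol and its reaction energy -34.4 kcal/mol. At the saddle point C1-C9 measures 2.19 Å (bond order 0.30) and S3-C5 measures 2.87 Å (bond order 0.21). There the two forming bonds have come 27% of their way on the mean; in its class, 410 steps computed alike, the median is 27% and eight of ten lie between 22% and 32%: this step lies inside that span. Of these steps the half with a reaction energy of -33.6 kcal/mol or under has its saddle points at a median of 26%, the other half at 29%: in this class the bonds have come less far at the saddle points of the more downhill steps; this step is of the more downhill half. Three classes, computed alike and ordered by their median reaction energies, each with that median and, behind it, the median of how far the bonds have come at its saddle points: this step's own class, 410 steps: -33.6 kcal/mol, 27%; 36 steps of the kind a transfer of two hydrogens from an amine borane to an imine: -19.1 kcal/mol, 38%; 210 steps of the kind an electrocyclic ring opening of a cyclobutene: -9.5 kcal/mol, 45%. This step's reaction energy is better taken from ωB97M-V/def2-TZVP, which on the same geometries gives -42.4 kcal/mol. At ωB97M-V/def2-TZVP the median reaction energy for this step's class would be about -44 kcal/mol in place of -33.6 kcal/mol.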